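`O=[S:6]1CCCC1.Fc1c(F)c(F)c([C:9](=[O:1])[O:2][OH:8])c(F)c1F`

Two bonds must form, S6-O8 and H8-O1, and two must break, O8-H8 and O8-O2, in `O=[S:6]1CCCC1.Fc1c(F)c(F)c([C:9](=[O:1])[O:2][OH:8])c(F)c1F>>O=[S:6]1(=[O:8])CCCC1.Fc1c(F)c(F)c([C:9]([OH:1])=[O:2])c(F)c1F`. Nothing here is taken on trust, so read the drawing alone. The sulfoxide `O=[S:6]1CCCC1` is a five-membered ring of four carbons and one sulfur, with one oxygen on the sulfur. That sulfur is S6. The peracid `[O:1]=[C:9]([O:2][OH:8])c1c(F)c(F)c(F)c(F)c1F` has a ring bearing five fluorine atoms, and the remaining ring carbon bears C9. C9 carries O1 by a double bond and O2 by a single bond; O2 is joined to O8, and O8 holds H8. So O8 has to pass from O2 to S6, and H8 has to pass from O8 to O1. C9-O1 drops to a single bond, and O2-C9 rises to a double bond. The drawn products are `O=[S:6]1(=[O:8])CCCC1`, where S6 bears two oxygens, and `[O:2]=[C:9]([OH:1])c1c(F)c(F)c(F)c(F)c1F`, where O1 holds the former H8.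

As drawn, from left to right, this step is an oxidation of a sulfoxide to a sulfone by a peracid. The barrier is computed for the neutral sulfoxide and the neutral peracid in the gas phase, so it gives no rate, and this step alone does not show how a sulfoxide compares with its sulfide.

Unless something else is named, an energy here is an electronic energy at B3LYP-D3(BJ)/def2-SVP in the gas phase and a barrier is counted from the complex of the two partners. Bond orders are Wiberg bond orders in the IAO basis and charges are IAO charges.

How far is S6 from O8 at the reactant side of the stretch, and what bond order has O8-O2 there? 3% of the way along the stretch of the path in which the bonds change, the electronic energy at B3LYP-D3(BJ)/def2-SVP in the gas phase lies 6.8 kcal/mol above the complex of the two partners; S6-O8 measures 2.40 Å (bond order 0.10), H8-O1 measures 1.88 Å (0.07), O8-H8 measures 0.99 Å (0.77), O8-O2 measures 1.51 Å (0.85).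

How high must the path go for O8 to pass from O2 to S6? The climb comes out as a 10.3 kcal/mol barrier at B3LYP-D3(BJ)/def2-SVP in the gas phase, in electronic energy, above the complex of the two partners, and the calculation places beside it a 19.7 kcal/mol barrier at ωB97M-V/def2-TZVP//B3LYP-D3(BJ)/def2-SVP in the gas phase, in electronic energy, above the complex of the two partners. Where does the transition state of this transfer of O8 lie? The transition state lies at 25% of the stretch of the path in which the bonds change. How far have O8-O2, S6-O8 and the bonds to H8 come there? Judged by how far the bond changes have come at the transition state, 19% on average (under 40% early, over 60% late), the transition state is early; the per cent of the stretch says where it lies on the way, which is another measure. Which has come further there, O8-O2 or S6-O8? At the transition state, O8-O2 is further along than S6-O8.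

Do S6-O8, O8-O2 and the bonds to H8 change together or one after the other? Along the path S6-O8 lags behind O8-O2, and along the path S6-O8 changes before O8-H8. And H8: does it part from O8 and arrive at O1 in one movement? Along the path O8-H8 and H8-O1 change together. By what point has O8-O2 made half of its change? O8-O2 has made half of its change by 30% of the stretch of the path in which the bonds change. And S6-O8? S6-O8 has made half of its change by 49% of that stretch.

What has become of S6-O8 and O8-O2 beyond the transition state? 51% of the way along the stretch of the path in which the bonds change, the electronic energy at B3LYP-D3(BJ)/def2-SVP in the gas phase lies 4.9 kcal/mol above the complex of the two partners; S6-O8 measures 1.91 Å (bond order 0.57), H8-O1 measures 1.75 Å (0.13), O8-H8 measures 1.01 Å (0.72), O8-O2 measures 2.04 Å (0.24). The path goes on beyond the point at 51% of that stretch: the energy there is still 69.9 kcal/mol above the minimum at the product end of the path. The calculation gives a -65.0 kcal/mol reaction energy at B3LYP-D3(BJ)/def2-SVP in the gas phase, in electronic energy, between the minima at the two ends of the path. Oxidised sulfur needs a larger basis than def2-SVP. On the same geometries the more reliable ωB97M-V/def2-TZVP gives this step a reaction energy of -79.4 kcal/mol.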